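`CS/[CH:2]=[CH:4]/[CH:5]=[CH2:6].Fc1cc(F)cc([CH:3]=[O:1])c1`

What does exchanging the methyl group on C2 for a methylthio group do to the barrier and the transition state of this ring closure?

The reaction as drawn is `CS/[CH:2]=[CH:4]/[CH:5]=[CH2:6].Fc1cc(F)cc([CH:3]=[O:1])c1>>CS[C@H:2]1[CH:4]=[CH:5][CH2:6][C@H:3](c2cc(F)cc(F)c2)[O:1]1`. The methylthio diene `[CH2:6]=[CH:5]/[CH:4]=[CH:2]/SC` and the methyl diene `[CH2:6]=[CH:5]/[CH:4]=[CH:2]/C` carry their group on C2, a terminus of the diene, and each meets the aldehyde `[O:1]=[CH:3]c1cc(F)cc(F)c1`, whose C3 bears the difluorophenyl ring. The varied group stands on an atom that gains a bond: C2-O1 forms, and C6-C3 forms at the other diene terminus. In the same step C5-C4 rises to a double bond, while C6-C5, C4-C2 and C3-O1 drop to single bonds. The ring of the product holds six atoms: O1, C2, C4, C5, C6 and C3.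

The forecaster thought that the ring fluorines would make the aldehyde a willing acceptor, and it reasoned that a richer diene would then react faster. It expected the methyl group to donate only weakly. It expected the sulfur lone pair to conjugate directly with the diene and to push the filled orbital well above that of the methyl diene. That should narrow the orbital gap to the aldehyde and should make C6 a stronger nucleophile toward C3. The forecaster concluded that the methylthio member would have the lower barrier, and it guessed a size for the gap between the two barriers.

Unless something else is named, an energy here is an electronic energy at ωB97M-V/def2-TZVP on geometries from B3LYP-D3(BJ)/def2-SVP in the gas phase and a barrier is counted from the separated molecules. The members are compared by their exo transition states, and the endo ones are left out. The blind forecast that the methylthio member would have the lower barrier holds: the barrier in electronic energy above the separated molecules at ωB97M-V/def2-TZVP//B3LYP-D3(BJ)/def2-SVP in the gas phase for the methylthio member, 20.7 kcal/mol, is lower than that for the methyl member, 22.4 kcal/mol. The barrier in electronic energy above the separated molecules at ωB97M-V/def2-TZVP//B3LYP-D3(BJ)/def2-SVP in the gas phase of the methyl member lies 1.7 kcal/mol above that of the methylthio member. The blind forecast of 2.5 kcal/mol for the gap by which the methylthio member would lie below the other, both barriers taken in electronic energy above the separated molecules at ωB97M-V/def2-TZVP//B3LYP-D3(BJ)/def2-SVP in the gas phase, came out 0.8 kcal/mol too large, which counts as a hit.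

Now the transition states. The variation sits at C2, and the bond to ask about now is C2-O1. The bond orders are of Wiberg's kind, in the IAO basis, at B3LYP-D3(BJ)/def2-SVP. For C2-O1, the share of its change in bond order that C2-O1 has made at the transition state of the methylthio member, 31%, is smaller than that at the transition state of the methyl member, 39%. On the forming bond at the other diene terminus, the share of its change in bond order that C6-C3 has made at the transition state of the methylthio member, 53%, is larger than that at the transition state of the methyl member, 47%. Within the methylthio member, C6-C3 is further along than C2-O1 at the transition state of the methylthio member. Over the two forming bonds, the mean share of their change in bond order that the two forming bonds have made at the transition state of the methylthio member, 42%, and that at the transition state of the methyl member, 43%, are about the same. As for how evenly they change, the synchronicity at the transition state of the methyl member, 0.91, is larger than that at the transition state of the methylthio member, 0.73. As to the position along the path, the transition state is central in both members.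

The step ends at `CS[C@H]1C=CC[C@H](c2cc(F)cc(F)c2)O1` for the methylthio member and at `C[C@@H]1C=CC[C@@H](c2cc(F)cc(F)c2)O1` for the methyl member. For these two products, the reaction energy in electronic energy between the separate, relaxed molecules of the two sides at ωB97M-V/def2-TZVP//B3LYP-D3(BJ)/def2-SVP in the gas phase for the methylthio member, -28.3 kcal/mol, is lower than that for the methyl member, -25.9 kcal/mol. For the level that supplied the geometries, the barrier in electronic energy above the separated molecules at B3LYP-D3(BJ)/def2-SVP in the gas phase for the methylthio member, 16.7 kcal/mol, is lower than that for the methyl member, 17.8 kcal/mol.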